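`C[CH:7]=[CH2:1].O=[C:4]1CN[CH2:6]1`

The ring of atoms in which the bonds change has four members at the saddle point: C7, C1, C4 and C6. The reaction as drawn: `C[CH:7]=[CH2:1].O=[C:4]1CN[CH2:6]1>>C[CH:7]1[CH2:1][C:4](=O)CN[CH2:6]1`. What changes in this step is this: two carbon-carbon bonds form, a carbon-carbon bond breaks and a carbon-carbon double bond becomes a single bond; the class of this step holds steps that start from two molecules, taken from a public data set and computed anew, that share one pattern of such changes with it. The class takes in which changing bonds share an atom and leaves out all else in a structure; in size the members go up to 10 non-hydrogen atoms.

Getting the partners straight. One molecule is propene, `C[CH:7]=[CH2:1]`: C7 is the alkene carbon with the methyl group and one hydrogen, C1 the methylene end. The other is an azetidinone, `O=[C:4]1CN[CH2:6]1`, a four-membered ring of C4, C6, a nitrogen with one hydrogen, and another methylene carbon. C4 is the ketone carbon; C6 is a methylene carbon bonded to C4 and to the nitrogen.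

Now the changes, bond by bond. C7-C6 forms, joining the methyl-bearing alkene carbon to the methylene carbon on nitrogen. C1-C4 forms, joining the methylene end of the alkene to the ketone carbon. C6-C4 breaks, and that opens the four-membered ring. C7-C1 drops to a single bond. New in the product, `C[CH:7]1[CH2:1][C:4](=O)CN[CH2:6]1`, is a six-membered ring with the nitrogen and the ketone in it, where C1 and C7 now link C4 to C6. C7 is a ring carbon bearing the methyl group and one hydrogen.

B3LYP-D3(BJ)/def2-SVP, gas phase, for energies, geometries and harmonic frequencies alike; in this class two molecules meet at the saddle point, and both barriers count from the separated molecules. Zero-point energy is what a molecule's vibrations keep at absolute zero; a barrier takes in its change from starting point to saddle point. This step's barrier is 46.9 kcal/mol in electronic energy and 48.5 kcal/mol with zero-point energy: a correction of +1.6 kcal/mol. 186 steps of the class are counted: their median correction is +0.9 kcal/mol, and four of five run from +0.1 kcal/mol to +1.5 kcal/mol; this step's correction lies over that range. To estimate a further step of this class, add 0.9 kcal/mol to its electronic barrier and expect to be within 0.8 kcal/mol, as for at least four in five counted steps. Here: 47.8 kcal/mol by the sum, 48.5 kcal/mol by the calculation: 0.7 kcal/mol apart, inside the margin; the margin is the longer of that range's two sides from the median, so a step beyond the end nearer the median can still lie inside it.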